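I start with the drawing: `Fc1ccc([N:7]=[N+:2]=[N-:6])cc1.C[C:1](C)=[CH:5]CC#N>>C[C:1]1(C)[N:7](c2ccc(F)cc2)[N:2]=[N:6][C@H:5]1CC#N`. On the azide, N7 carries the fluorinated aryl ring, N2 is the central nitrogen and N6 is the bare end. On the alkene, C1 carries two methyl groups. C5 carries one hydrogen and a methylene that leads to the cyano group. So three carbon groups sit on the double bond. N7-C1 forms and N6-C5 forms. C1-C5 drops to a single bond, and so does N7-N2. The reacting atoms form a ring of five at the transition state. As drawn, from left to right, this step is a 1,3-dipolar cycloaddition of an azide to an alkene.

What would one expect from the structures alone? The forecaster reasoned that the three carbon groups on the double bond would add to the barrier. It judged that N7-C1 would develop unevenly with N6-C5, and that this would push the barrier up too. For the energy of the whole step, the forecaster argued that two new sigma bonds to nitrogen would outweigh the lost pi bonding. It expected the quaternary centre in the new ring to temper that gain.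

I need a real number now. Here the level is ωB97M-V/def2-TZVP//B3LYP-D3(BJ)/def2-SVP in the gas phase, energies are told in electronic energy and a barrier is measured from the separated molecules, save where something else is named. I go straight to the saddle point. The calculation gives a barrier of 19.8 kcal/mol at ωB97M-V/def2-TZVP//B3LYP-D3(BJ)/def2-SVP in the gas phase, in electronic energy, above the separated molecules. On the height of this climb, the blind forecast of 24.0 kcal/mol for the barrier in electronic energy above the separated molecules at ωB97M-V/def2-TZVP//B3LYP-D3(BJ)/def2-SVP in the gas phase lies 4.2 kcal/mol over the calculated value.

Next I ask where the count begins. The two partners can also meet in a complex. That start yields a barrier of 25.5 kcal/mol at ωB97M-V/def2-TZVP//B3LYP-D3(BJ)/def2-SVP in the gas phase, in electronic energy, above the complex of the two partners. I want the distance between the two starting points. Counted from the complex of the two partners the barrier in electronic energy at B3LYP-D3(BJ)/def2-SVP in the gas phase is 7.0 kcal/mol higher than counted from the separated molecules. The depth of the complex is no sharp number here: in a double-zeta basis close partners borrow each other's basis functions, and that lowers both the complex and the transition state by a few kcal/mol against the separated molecules.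

Now I keep the structures fixed and change only the method. One set of structures, the saddle point and the minima on both sides as optimised at B3LYP-D3(BJ)/def2-SVP, gives a barrier in electronic energy above the separated molecules in the gas phase of 13.2 kcal/mol at B3LYP-D3(BJ)/def2-SVP, 18.5 kcal/mol at M06-2X/6-311+G(d,p), 13.7 kcal/mol at PBE0-D3(BJ)/def2-SVP, 18.6 kcal/mol at ωB97X-D/6-311+G(d,p) and 19.8 kcal/mol at ωB97M-V/def2-TZVP. I take the shifts one at a time. In electronic energy in the gas phase, the change from B3LYP-D3(BJ)/def2-SVP to M06-2X/6-311+G(d,p)//B3LYP-D3(BJ)/def2-SVP raises the barrier, counted from the separated molecules, by 5.3 kcal/mol. Next, in electronic energy in the gas phase, the change from B3LYP-D3(BJ)/def2-SVP to ωB97X-D/6-311+G(d,p)//B3LYP-D3(BJ)/def2-SVP raises the barrier, counted from the separated molecules, by 5.4 kcal/mol. Last, in electronic energy in the gas phase, the change from B3LYP-D3(BJ)/def2-SVP to PBE0-D3(BJ)/def2-SVP//B3LYP-D3(BJ)/def2-SVP moves the barrier, counted from the separated molecules, by 0.5 kcal/mol: the two values count as about the same.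

I finish with where the step leads. The path closes at `CC1(C)[C@H](CC#N)N=NN1c1ccc(F)cc1`. I note a reaction energy of -24.1 kcal/mol at ωB97M-V/def2-TZVP//B3LYP-D3(BJ)/def2-SVP in the gas phase, in electronic energy, between the minima at the two ends of the path. I also note a reaction energy of -18.5 kcal/mol at B3LYP-D3(BJ)/def2-SVP in the gas phase, in electronic energy, between the minima at the two ends of the path. The calculation adds a reaction energy of -31.8 kcal/mol at ωB97M-V/def2-TZVP//B3LYP-D3(BJ)/def2-SVP in the gas phase, in electronic energy, between the separate, relaxed molecules of the two sides. The blind forecast of -28.0 kcal/mol for the reaction energy in electronic energy between the separate, relaxed molecules of the two sides at ωB97M-V/def2-TZVP//B3LYP-D3(BJ)/def2-SVP in the gas phase lies 3.8 kcal/mol over the calculated value.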